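Look at the reacting atoms in `C[CH2:5]C.C[CH:8](CO)[CH:2]=O>>C[CH2:8]CO.C[CH:5](C)[CH:2]=O` and read off what sits on each of them. The steps classed with this one are steps that start from two molecules, taken from a public data set and computed anew; they share one pattern of bonds with it: a carbon-carbon bond forms, a carbon-hydrogen bond forms, a carbon-carbon bond breaks and a carbon-hydrogen bond breaks. For the class it counts which bonds change and which of them share an atom, nothing else in the molecules; no member has more than 10 non-hydrogen atoms.

What do you have in front of you? On the left stand propane, `C[CH2:5]C`, and an aldehyde, `C[CH:8]([CH:2]=O)CO`. In propane, C5 is the central carbon: it carries two methyl groups and two hydrogens, H5 among them. In the aldehyde, C2 is the carbonyl carbon, bearing its oxygen and one hydrogen, and it is bonded to C8. C8 carries a methyl group, a hydroxymethyl group and one hydrogen. Which bonds change? C5-H5 breaks and C2-C8 breaks; C8-H5 forms and C5-C2 forms. At the saddle point, C5, H5, C8 and C2 make up a ring of four atoms. What is new in the products? C8 now bears the former H5 where it bore C2: this is the alcohol, `CCCO`. C5 now bears C2 where it bore H5: this is the new aldehyde, `CC(C)C=O`.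

One level throughout, B3LYP-D3(BJ)/def2-SVP, gas phase, geometries and harmonic frequencies included; in this class two molecules meet at the saddle point; each barrier is taken from the separated molecules. Zero-point energy is what a molecule's vibrations keep at absolute zero; a barrier takes in its change from starting point to saddle point. This step's barrier is 76.2 kcal/mol in electronic energy and 75.2 kcal/mol with zero-point energy: a correction of -1.0 kcal/mol. 85 of this class's steps give a median correction of -1.5 kcal/mol; their middle four fifths span -2.5 kcal/mol to -0.6 kcal/mol; the step told here lies inside that range. For a further step of the class: its electronic barrier less 1.5 kcal/mol, margin 1.0 kcal/mol: enough in at least four of five counted steps. 76.2 kcal/mol less 1.5 kcal/mol leaves 74.7 kcal/mol; computed: 75.2 kcal/mol; the gap, 0.5 kcal/mol, lies inside the margin.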